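Notes to self on `C[NH:7][CH2:1][O:5][N:2]=[O:8]>>C[N:7]=[CH2:1].[NH+:2](=[O:8])[O-:5]`. Start with what the drawing shows. The reactant `C[NH:7][CH2:1][O:5][N:2]=[O:8]` has a methylene carbon, C1, sitting between two heteroatoms. On one side is the amine nitrogen N7, which carries a methyl group and the hydrogen H7. On the other side is O5, the inner oxygen of a nitrite group, bonded on to N2, and N2 is drawn with a double bond to the terminal oxygen O8. The products are the imine `C=NC` and `O=[NH+][O-]`, where the hydrogen sits on nitrogen.

Bond bookkeeping from the drawings: C1-O5 breaks, N7-H7 breaks, N2-H7 forms, and C1-N7 rises to a double bond. The atoms N7, C1, O5, N2 and H7 close a ring of five atoms in the transition state.

What would one expect with no numbers at hand? The forecaster reasoned that the lone pair on N7 could push toward C1 as the carbon-oxygen bond stretches. It reasoned that the nitrite would leave with growing negative charge, and that N2 would pick up H7 only once that charge had built up. The heavy-atom cleavage was therefore expected to come before the loss of the hydrogen from N7. The forecaster pictured two distinguishable stages around a single transition state, a stretch and then a proton hop. The transition state should sit roughly midway in the forecaster's view. On the height, the forecaster argued that lone-pair help would bring the barrier down, while it thought the five-membered ring and the nitrogen-protonated product would keep it up.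

Conventions before any number. For the energies, what follows is electronic energy at B3LYP-D3(BJ)/def2-SVP in the gas phase wherever nothing else is named, with each barrier counted from the minimum at the reactant end of the path. For the bonds, the bond orders are of Wiberg's kind, in the IAO basis.

Now walk the path from the reactant end. The thing to watch at the top is where H7 stands between its two nitrogens while O5 moves off C1. The calculation gives this point as the summit: at 73% of the stretch of the path in which the bonds change the electronic energy at B3LYP-D3(BJ)/def2-SVP in the gas phase is 28.0 kcal/mol above the minimum at the reactant end of the path, with N2-H7 at 1.65 Å (bond order 0.21), N7-H7 at 1.10 Å (0.65), C1-O5 at 2.38 Å (0.21). On where that puts the saddle point: the blind forecast that the transition state would be central holds: judged by how far the bond changes have come, the transition state is central.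

Next question: which bond goes when? On the sequence: the forecast that C1-O5 would change before N7-H7 along the path holds: along the path C1-O5 changes before N7-H7. On the shape of the path: the forecast that the path would run in two stages does not hold: along the path the bonds change in one stage.

Then look near the product end, at the hydrogen again and at what remains between C1 and O5. The calculation finds that at 98% of the stretch of the path in which the bonds change the electronic energy at B3LYP-D3(BJ)/def2-SVP in the gas phase is 19.8 kcal/mol above the minimum at the reactant end of the path, with N2-H7 at 1.10 Å (bond order 0.67), N7-H7 at 1.58 Å (0.19), C1-O5 at 2.52 Å (0.05).

Finally the height of the climb. The path's own level gives a barrier of 28.0 kcal/mol in electronic energy above the minimum at the reactant end of the path at B3LYP-D3(BJ)/def2-SVP in the gas phase. A single-point energy on the same geometries gives a barrier of 34.1 kcal/mol in electronic energy above the minimum at the reactant end of the path at ωB97M-V/def2-TZVP//B3LYP-D3(BJ)/def2-SVP in the gas phase. On the height: the blind forecast of 30.0 kcal/mol for the barrier in electronic energy above the minimum at the reactant end of the path at B3LYP-D3(BJ)/def2-SVP in the gas phase came out 2.0 kcal/mol too high, which counts as a hit.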